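Which way round do `[CH:1]#[N+:3][NH-:6]` and `O=[N+]([O-])c1ccc(C[C:9]#[CH:7])cc1` join?

Read the three-atom chain from end to end. C1 is triply bonded to N3, N3 is bonded to N6, N3 carries a positive formal charge, and N6 carries a negative one along with its hydrogen. In the other molecule, C7 and C9 share a triple bond. C7 bears one hydrogen, and C9 bears a methylene group that links it to a benzene ring with a nitro group. The reactive ends of the chain are C1 and N6, and the ends of the triple bond are C7 and C9. Two new bonds form on either path, in the same step, and a five-membered ring closes.

So what are the two pairings? The substituted carbon at carbon path joins C1 to C9 and N6 to C7: `[CH:1]#[N+:3][NH-:6].O=[N+]([O-])c1ccc(C[C:9]#[CH:7])cc1>>O=[N+]([O-])c1ccc(C[c:9]2[cH:1][n:3][nH:6][cH:7]2)cc1`. The substituted carbon at nitrogen path joins C1 to C7 and N6 to C9: `[CH:1]#[N+:3][NH-:6].O=[N+]([O-])c1ccc(C[C:9]#[CH:7])cc1>>O=[N+]([O-])c1ccc(C[c:9]2[nH:6][n:3][cH:1][cH:7]2)cc1`. Three questions are open. How far have the new bonds come at each transition state? How high is each barrier? And what sets the two transition states apart?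

Begin with the substituted carbon at carbon path, where the reacting atoms form a ring of five atoms at the transition state. The optimised structure has 2.32 Å for C1-C9 and 2.39 Å for N6-C7 at the transition state of the substituted carbon at carbon path. How much of the bonding is in place there? The bond orders are of Wiberg's kind, in the IAO basis, at B3LYP-D3(BJ)/def2-SVP. On that measure, the two forming bonds have made 18% of their change in bond order on average at the transition state of the substituted carbon at carbon path.

The substituted carbon at nitrogen path also has a ring of five reacting atoms at its transition state. Here the optimised structure has 2.28 Å for C1-C7 and 2.46 Å for N6-C9 at the transition state of the substituted carbon at nitrogen path. For this path, the two forming bonds have made 17% of their change in bond order on average.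

Now the heights of the two barriers, both measured from the same pair of separated molecules. Energies are given in electronic energy at ωB97M-V/def2-TZVP//B3LYP-D3(BJ)/def2-SVP in the gas phase and a barrier is counted from the separated molecules, unless something else is named. For the pair of paths, going from the substituted carbon at nitrogen path to the substituted carbon at carbon path raises the barrier in electronic energy above the separated molecules at ωB97M-V/def2-TZVP//B3LYP-D3(BJ)/def2-SVP in the gas phase by 1.7 kcal/mol, from 7.5 kcal/mol to 9.2 kcal/mol. The substituted carbon at nitrogen path is favoured over the substituted carbon at carbon path, of the paths computed.

What distinguishes the two transition states? Start with the overall progress of the new bonds. Here the mean share of their change in bond order that the two forming bonds have made at the transition state of the substituted carbon at nitrogen path, 17%, and that at the transition state of the substituted carbon at carbon path, 18%, are about the same.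

Do the two new bonds keep pace within each path? The synchronicity at the transition state of the substituted carbon at carbon path, 0.98, is larger than that at the transition state of the substituted carbon at nitrogen path, 0.87. Looking at the bonds by name, at the transition state of the substituted carbon at nitrogen path, C1-C7 and N6-C9 are about equally far along. In the same way, at the transition state of the substituted carbon at carbon path, C1-C9 and N6-C7 are about equally far along.

Where along the reaction coordinate do the saddle points stand? In the calculation, the transition state is early in both paths.

The two products are isomers, with the methylene group on different ring carbons. For these two ring products, the reaction energy in electronic energy between the separate, relaxed molecules of the two sides at ωB97M-V/def2-TZVP//B3LYP-D3(BJ)/def2-SVP in the gas phase on the substituted carbon at carbon path, -110.4 kcal/mol, is higher than that on the substituted carbon at nitrogen path, -111.7 kcal/mol.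

One further pair of barriers remains to be set side by side. Here the barrier in electronic energy above the separated molecules at B3LYP-D3(BJ)/def2-SVP in the gas phase on the substituted carbon at carbon path, 6.2 kcal/mol, is higher than that on the substituted carbon at nitrogen path, 4.1 kcal/mol.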